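A: The butyl group, the ring hydrogen on nitrogen and the phenyl-bearing isoxazoline of the imidazole stay untouched on both sides of this step.

B: Here it is, an iodoimidazole meeting a copper bipyridine methoxide complex: `CCCCc1nc(C2=NO[C@H](c3ccccc3)C2)[c:3]([I:4])[nH]1.[Cu:1]<-1(<-[n]2ccccc2-c2[n]1cccc2)[O:2]C>>[Cu:1]<-1([I:4])([O:2]C)(<-[n]2c(cccc2)-c2[n]1cccc2)[c:3]1c(C2=NO[C@@H](C2)c2ccccc2)nc([nH]1)CCCC`.

A: What sits on Cu1?

B: The ligands of Cu1 at the start include bipyridine and methoxide.

A: And what happens to I4?

B: What happens here is the cleavage of an aryl-halogen bond at a neutral copper complex, an oxidative addition.

A: As drawn, Cu1-C3 and Cu1-I4 form while C3-I4 breaks.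

B: How do the partners sit?

A: At the start the two drawn molecules make up a single complex, and the aryl halide is not yet bound to Cu1 at the start, and its approach is part of the climb.

B: The origin of energies and coordinates is the neural network potential OrbMol v2.

A: All three points were computed as singlets.

B: The forecaster was given the structures, the type of step, the method and a remark on the start, and no number. The forecaster judged that the bipyridine and the strongly donating methoxide made Cu1 electron-rich, which favoured attack on C3-I4. It still expected a substantial barrier and an uphill step, reasoning that the bent start had to crowd together and that this metal gives up its filled shell reluctantly. It held the electron-rich imidazole to be a poorer acceptor than an electron-poor arene, and it allowed the isoxazoline only modest help. It weighed the ring hydrogen on nitrogen beside C3 more heavily, reasoning that a hydrogen bond to O2 stabilised the start and was partly lost on the climb. It judged that the soft iodide kept C3-I4 weak and favoured a saddle point with Cu1, C3 and I4 in a triangle. It placed the end above the start, reasoning that the new bonds to Cu1 did not repay the crowding and the lost filled shell. Since the step was uphill, it expected a fairly late saddle point, with C3 nearly bonded to Cu1 and C3-I4 stretched well past its normal length.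

A: Now the calculation.

B: OrbMol v2 aims to copy ωB97M-V/def2-TZVPD; a small network taught at this level on similar steps corrected its electronic energies.

A: The electronic energies hold no zero-point energy.

B: The scale is gas-phase electronic energy, from the starting minimum.

A: This step has an 18.6 kcal/mol barrier.

B: One arrangement and conformer of the partners was followed, and a lower one is not ruled out.

A: On the barrier the forecaster named 29.0 kcal/mol, which is 10.4 kcal/mol too high.

B: And the end?

A: The end lies 8.2 kcal/mol above the start, which leaves 10.4 kcal/mol for the reverse step.

B: The guess for the end minus the start, 10.0 kcal/mol, was 1.8 kcal/mol too high.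

A: What of the breaking bond?

B: C3-I4 runs from 2.05 Å at the start to 2.28 Å in the transition state and to 3.06 Å at the end.

A: On C3-I4 in the transition state the forecaster named 2.42 Å, which is 0.14 Å too long.

B: And the forming one?

A: Cu1-C3 goes from 2.03 Å at the saddle point to 1.86 Å at the end.

B: The guess for Cu1-C3 in the transition state, 1.98 Å, ended up 0.05 Å too short.

A: Where does the iodine settle?

B: Cu1-I4 is 2.56 Å at the saddle point and 2.49 Å at the end.

A: And the angles?

B: The angle C3-Cu1-I4 moves from 58° at the saddle to 88° at the end, and the angle O2-Cu1-C3 goes from 94° in the transition structure to 84° at the end.

A: And the methoxide?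

B: At the transition state Cu1-O2 is 1.92 Å, at the end 1.85 Å.

A: And the rest of the cycle?

B: The earlier and later steps of the cycle were not calculated. Copper holds one nitrogen of the chelating ligand only loosely at the end of this step.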